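Which bonds change in the step `C/[CH:8]=[CH:9]\[C:6](=[O:4])[N:3](C)N>>C[CH:8]([CH:9]=[C:6]=[O:4])[N:3](C)N`, and what barrier does the calculation find for it? A class here gathers steps in which the same bonds change; in this step a carbon-nitrogen bond forms, a carbon-nitrogen bond breaks, a carbon-carbon single bond becomes a double bond and a carbon-carbon double bond becomes a single bond; its fellow members are steps that start from one molecule, from two public data sets, recomputed here. For the class it counts which bonds change and which of them share an atom, nothing else in the molecule; no member has more than 9 non-hydrogen atoms. In the reactant, C8 carries a methyl group and one hydrogen, C9 carries one hydrogen, and a double bond joins the two; as drawn, the methyl group and C6 stand cis across that double bond. C6 is a carbonyl carbon, with O4 as its oxygen, and it is bonded to C9 and N3. N3 bears a methyl group and an amino group, which makes the reactant an unsaturated hydrazide with no ring as drawn. N3 and C8 are unbonded in this molecule and are linked through C6 and C9, a path of three bonds. In the step, N3-C6 breaks and a new bond N3-C8 forms. C8-C9 drops to a single bond, and C6-C9 rises to a double bond. At the saddle point, four of the five labelled atoms, N3, C6, C9 and C8, form a ring, and O4 lies outside it. The product is a ketene: C6 now bears no nitrogen and has double bonds to C9 and O4, while C8 is a saturated carbon bearing N3, its methyl group, its hydrogen and C9. The two barriers are taken from the minimum at the reactant end of the path; one level serves throughout, B3LYP-D3(BJ)/def2-SVP in the gas phase, for geometries and harmonic frequencies too; in this class one molecule passes through the saddle point. Vibrations keep half a quantum each even at absolute zero: the zero-point energy; its change on the way to the saddle point goes into the barrier. This step's barrier goes from 54.9 kcal/mol in electronic energy to 53.1 kcal/mol with zero-point energy: by -1.8 kcal/mol. 165 of this class's steps give a median correction of -1.8 kcal/mol; their middle four fifths span -2.9 kcal/mol to -1.1 kcal/mol; the step told here lies inside that range. A margin of 1.1 kcal/mol around the electronic barrier less 1.8 kcal/mol took in at least four in five of these steps: keep it for a further step. For this step the median correction gives 53.1 kcal/mol, the computed barrier 53.1 kcal/mol: a gap of 0.0 kcal/mol, inside the margin.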